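Student: Can you walk me through what happens to this sulfoxide when it comes apart?

Tutor: Gladly. We will take it slowly and start from the molecule itself, `C[S@@:9](=[O:2])[C:3]1(c2ccco2)CC[CH2:4]1`. S9 carries a methyl group, the oxygen O2 and the ring carbon C3. That carbon belongs to a four-membered ring and also bears a furan ring. Its ring neighbour C4 holds the hydrogen H4. So S9 and its oxygen are attached to one ring carbon, and H4 is attached to the next one.

Now write down the change as drawn: `C[S@@:9](=[O:2])[C:3]1(c2ccco2)CC[CH2:4]1>>C[S:9][OH:2].c1coc([C:3]2=[CH:4]CC2)c1`. The step drawn here, read from left to right, is a sulfoxide syn elimination.

Compare the two sides and you can read off the bonds involved. H4 leaves C4 and ends up on O2, so H4-O2 forms and H4-C4 breaks. C3-S9 breaks as well. The sulfur and its oxygen leave the ring as `CSO`, where S9-O2 drops to a single bond, and the sulfur keeps its methyl group. The four-membered ring remains in `[CH:4]1=[C:3](c2ccco2)CC1`, where C4-C3 rises to a double bond. The furan ring is attached to C3 on both sides of the arrow. The path has a single stage.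

We need two agreements on the numbers before we walk along it. Unless something else is named, an energy here is an electronic energy at B3LYP-D3(BJ)/def2-SVP in the gas phase and a barrier is counted from the minimum at the reactant end of the path. Bond orders are Wiberg bond orders in the IAO basis and charges are IAO charges.

Take C3-S9 and the two bonds to H4 as the ones to watch. In the calculation, once 27% of the stretch of the path in which the bonds change lies behind, the electronic energy at B3LYP-D3(BJ)/def2-SVP in the gas phase has come to 13.5 kcal/mol above the minimum at the reactant end of the path; H4-O2 measures 1.94 Å (bond order 0.06), H4-C4 measures 1.11 Å (0.88), C3-S9 measures 2.28 Å (0.57).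

Where does the transition state lie? The transition state is reached at 69% of the stretch of the path in which the bonds change. Read H4-O2 and H4-C4 there, then C3-S9: once 69% of the stretch of the path in which the bonds change lies behind, the electronic energy at B3LYP-D3(BJ)/def2-SVP in the gas phase has come to 24.4 kcal/mol above the minimum at the reactant end of the path; H4-O2 measures 1.32 Å (bond order 0.37), H4-C4 measures 1.28 Å (0.52), C3-S9 measures 2.67 Å (0.26).

How high is the barrier? The step has a barrier that comes to 24.4 kcal/mol above the minimum at the reactant end of the path, in electronic energy at B3LYP-D3(BJ)/def2-SVP in the gas phase. Beside it stands a barrier that comes to 40.0 kcal/mol above the minimum at the reactant end of the path, in electronic energy at ωB97M-V/def2-TZVP//B3LYP-D3(BJ)/def2-SVP in the gas phase.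

How far have the three drawn bonds come at the transition state, taken as a group? The three forming and breaking bonds have made 53% of their change in bond order at the transition state, on average: by that measure (under 40% early, over 60% late) it is central; where it lies on the way, in per cent of the stretch, is another measure.

Do H4-C4 and H4-O2 change together, or one after the other? Along the path H4-C4 and H4-O2 change together. H4-O2 is half changed at 70% of the stretch of the path in which the bonds change, and H4-C4 is half changed at 69% of that stretch.

And C3-S9, set beside H4-C4 at the transition state? At the transition state, C3-S9 is further along than H4-C4.

The path goes on beyond the point at 69% of the stretch of the path in which the bonds change: the energy there is still 18.0 kcal/mol above the minimum at the product end of the path. The calculation gives a reaction energy of 6.4 kcal/mol between the minima at the two ends of the path, in electronic energy at B3LYP-D3(BJ)/def2-SVP in the gas phase. Oxidised sulfur needs a larger basis than def2-SVP. On the same geometries the more reliable ωB97M-V/def2-TZVP gives this step a reaction energy of +16.5 kcal/mol.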